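Next to palladium sit an aryl ring and the alkene of a methyl acrylate unit, and the step reads `[Pd:7]<-1(<-[P:5](C(C)C)(C(C)C)C(C)C)([c:8]2ccc(cc2[NH:4]C2=CC([C@@H](C(=O)OC)[C@@H](C2)C)=O)OC)(<-[CH2:1]=[CH:6]1C(OC)=[O:3])[Br:2]>>[Pd:7]<-1([C@@H:6](C(OC)=[O:3])[CH2:1][c:8]21c([NH:4]C1=CC([C@@H](C(OC)=O)[C@@H](C1)C)=O)cc(OC)cc2)(<-[P:5](C(C)C)(C(C)C)C(C)C)[Br:2]`. At the start Pd7 holds triisopropylphosphine and bromide. The aryl ring carries a methoxy group para to C8 and, on the carbon beside C8, an amino group whose hydrogen is H4 and whose nitrogen joins a cyclohexenone ring bearing a methyl ester and a methyl group. The ester on C6 holds the carbonyl oxygen O3. The change drawn is an insertion of an alkene into a bond between palladium and an aryl carbon. Arrows in the drawing mark ligand atoms that lend electrons to the metal, and arrows from neighbouring carbons stand for one side-on hold. As drawn, C8-C1 forms, Pd7-C1 breaks, C6-C1 drops from a double to a single bond, Pd7-C6 becomes a full single bond and Pd7-C8 loosens. The source of both energies and geometries is OrbMol v2, which is a neural network potential. On Pd7, C8 lies opposite Br2 at the start and C6 opposite P5 at the end; forms with the ligands rearranged were not examined. The alkene starts in the plane of the other ligands, so no turn from an upright form is in the barrier. C8 stays on Pd7 at the end in a looser hold, drawn as an arrow.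

The forecaster saw the drawing, the kind of step, the method and a note on the starting form, and no number. The forecaster took the start as a neutral square-planar complex ready to react from its present geometry, and it judged that neutral bromide complexes insert less readily than cationic ones, as the alkene is held less tightly and is less polarised. The ester was thought to help: it made the alkene a good acceptor and directed the electron-rich aryl to the unsubstituted end C1 while placing palladium on C6. The forecaster reasoned that the bromide weakened Pd7-C8 only moderately, that the phosphine's bulk pushed the aryl toward the alkene, and that losing a possible contact between the amino hydrogen and bromide added a little to the barrier. The saddle was pictured as a tight cyclic arrangement, with the aryl migrating through its ipso orbital and Pd7-C8 only a little stretched. A strong carbon-carbon sigma bond replacing a pi bond, with the ipso carbon still weakly held by the metal, led the forecaster to a clearly downhill step behind a moderate barrier.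

C8-C1 moves from 2.69 Å in the first minimum to 2.01 Å at the transition state and to 1.53 Å in the second minimum. Pd7-C8 is 2.03 Å in the first minimum and 2.10 Å at the saddle. At the transition state Pd7-C1 comes to 2.42 Å; it is 2.44 Å in the first minimum and 2.70 Å in the second minimum. Pd7-C6 runs from 2.16 Å at the transition state to 2.06 Å in the second minimum. C6-C1 is 1.35 Å in the first minimum, 1.41 Å in the transition state and 1.51 Å in the second minimum. Pd7-P5 goes from 2.29 Å in the first minimum to 2.34 Å at the transition state and to 2.44 Å in the second minimum. At the transition state Pd7-Br2 stands at 2.49 Å; it is 2.54 Å in the first minimum and 2.45 Å in the second minimum. The angle P5-Pd7-Br2 runs from 88° through 87° at the saddle point to 88°. OrbMol v2 imitates ωB97M-V/def2-TZVPD; a small network trained at this level on like steps corrected its electronic energies. H4···O3 goes from 2.1 Å in the first minimum to 2.0 Å in the transition state and to 1.9 Å in the second minimum. The measure is gas-phase electronic energy, from the starting form, where nothing else is named. The step has a 9.3 kcal/mol barrier in electronic energy. The barrier belongs to one initial conformer. The path also carries an activation barrier of 9.7 kcal/mol in free energy (298 K, one atmosphere, low modes treated after Grimme). The correction enters the electronic energy only, and the thermal terms are the potential's own. Counted from the start, the final form is 9.9 kcal/mol lower in electronic energy. The final form carries a barrier of 19.2 kcal/mol in electronic energy for the way back. In free energy at 298 K the end lies at -8.7 kcal/mol against the start. The guess for the barrier in electronic energy, 17.0 kcal/mol, came out 7.7 kcal/mol too high. On end minus start in electronic energy the forecaster gave -14.0 kcal/mol, which is 4.1 kcal/mol too low. For C8-C1 at the saddle the guess was 2.02 Å, 0.01 Å too long. The guess of 2.08 Å for Pd7-C8 at the saddle turned out 0.02 Å too short. Just this one step of the cycle was computed.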